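Methoxycarbonyl member: `COC(=O)[C:9]1=[C:2](C)[CH2:1][S@@:8](=O)[O:4][CH2:5]1>>COC(=O)[C:9]([C:2](C)=[CH2:1])=[CH2:5].O=[S:8]=[O:4]`

Isopropoxy member: `CC(C)O[C:9]1=[C:2](C)[CH2:1][S@:8](=O)[O:4][CH2:5]1>>CC(C)O[C:9]([C:2](C)=[CH2:1])=[CH2:5].O=[S:8]=[O:4]`

The two reactions shown share their class: either one, taken from left to right as drawn, is a retro-hetero-Diels-Alder loss of sulfur dioxide from a sultine to a diene.

The single change between the two structures: the methoxycarbonyl member has a methoxycarbonyl group on C9, the isopropoxy member an isopropoxy group there. The first is attached through its carbonyl carbon, the second through its ether oxygen. Left-hand side of each member: one molecule, a six-membered ring running C9, C2, C1, S8, O4, C5, with a double bond between C2 and C9. Right-hand side of each member: two molecules, a diene and sulfur dioxide. The ring is gone. C1-S8 breaks and C5-O4 breaks. No pair of atoms is newly joined on the right. C1-C2 rises to a double bond. C9-C5 rises to a double bond. O4-S8 rises to a double bond. C2-C9 drops to a single bond. The diene runs C1, C2, C9, C5, with methylene ends at C1 and C5. The changed group sits on C9, itself an atom whose bonds change. C9 is next to C5, the carbon that loses O4. C2 stands between C9 and C1, so C1-S8 is further off. On the right-hand side the group is still on C9, now an inner carbon of the diene, beside the methylene end C5.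

For both members the reaction energy is taken between the separate, relaxed molecules of the two sides, right-hand side less left-hand side; lower means more negative or less positive, and a lower member is named only where the two differ by more than 1.0 kcal/mol; the structures of reactants and products were optimised once, in the gas phase, and both media use them; neither the kind of energy nor the level changes: each number is an electronic reaction energy at B3LYP-D3(BJ)/def2-SVP. The reaction energies in the gas phase are 16.9 kcal/mol (the methoxycarbonyl member) and 13.4 kcal/mol (the isopropoxy member); the difference comes to 3.5 kcal/mol, and the lower value belongs to the isopropoxy member. In a conductor-like polarizable continuum model of acetonitrile the methoxycarbonyl member shows a reaction energy of 18.3 kcal/mol, the isopropoxy member one of 14.1 kcal/mol; the isopropoxy member's reaction energy is the lower of the two, by 4.2 kcal/mol. On paper, the isopropoxy member's reaction forwards and the methoxycarbonyl member's backwards add up to an exchange, whose energy is the isopropoxy member's reaction energy less the methoxycarbonyl member's. On going from the gas phase to the conductor-like model of acetonitrile the reaction energy of the methoxycarbonyl member shifts by +1.4 kcal/mol, the one of the isopropoxy member by +0.7 kcal/mol; the difference was -3.5 kcal/mol and becomes -4.2 kcal/mol: a change of 0.7 kcal/mol. Within the class (306 counted pairs from 266 reactions), the median sizes are 0.6 kcal/mol for the shift of a reaction energy and 0.3 kcal/mol for the change of a difference; in eight pairs out of ten the change stays at 0.7 kcal/mol or less; ranking is possible in the gas phase for 159 pairs: in the conductor-like model of acetonitrile the ranking comes out the same in 140, opposite in none, too close to call in 19; this pair was itself counted for the class. On a further pair from this class, take the difference as it stands in the gas phase and use that value in the conductor-like model of acetonitrile: eight pairs out of ten stay within 0.7 kcal/mol; the ranking is kept in 140 of 159 ranked pairs; one reaction energy alone shifts by 0.6 kcal/mol in the median, at least double the 0.3 kcal/mol of a difference; whether the continuum model is right in itself, these counts do not say. Carried over unchanged, this pair's difference would be off by 0.7 kcal/mol, within the 0.7 kcal/mol allowed; in the gas phase as in the conductor-like model of acetonitrile, the lower reaction energy belongs to the isopropoxy member.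

How often such an estimate holds was counted on some computed cases of the class; for further cases it may hold less often.

Oxidised sulfur needs a larger basis than def2-SVP. The gas-phase reaction energies are better taken from ωB97M-V/def2-TZVP, which on the same geometries gives +9.9 kcal/mol for the methoxycarbonyl member and +5.6 kcal/mol for the isopropoxy member.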